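The five-membered ring of `N#CC[C:7]1=[CH:5][C@H:4](c2ccccc2)[S:6](=O)(=O)[CH2:1]1` holds four carbons and one sulfur. S6 carries two oxygens and is bonded to two ring carbons, C4 and C1. C4 bears a phenyl group and one hydrogen, and it is a stereocentre as drawn. C1 is a methylene with two hydrogens. C5, the ring neighbour of C4, bears one hydrogen. C7 bears the side chain, a methylene ending in a cyano group. C5 and C7 share the one carbon-carbon double bond of the ring. The phenyl group stands on a carbon attached to sulfur, and the cyano group stands two bonds out from C7.

The whole step as drawn is `N#CC[C:7]1=[CH:5][C@H:4](c2ccccc2)[S:6](=O)(=O)[CH2:1]1>>N#CC[C:7](/[CH:5]=[CH:4]/c1ccccc1)=[CH2:1].O=[S:6]=O`.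

The step drawn here, read from left to right, is a cheletropic loss of sulfur dioxide from a 3-sulfolene to a diene.

Both sulfur-carbon bonds of the ring are involved: C4-S6 breaks and C1-S6 breaks. S6 leaves with its two oxygens as `O=S=O`. The chain of four carbons left behind changes its bonding along its whole length. C4-C5 rises to a double bond. C7-C1 rises to a double bond. C5-C7 drops to a single bond. No pair of atoms gets a bond that was absent in the ring, as every carbon-carbon link of the chain is already there in the reactant. The phenyl group stays on C4, and the side chain stays on C7.

What is new in `[CH2:1]=[C:7](/[CH:5]=[CH:4]/c1ccccc1)CC#N` is the open chain with its two double bonds: C1 is now a methylene end, and C4 bears its phenyl group and hydrogen on a double bond, with the phenyl group and C7 drawn trans across C4-C5.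

Counted from the reactant at its lowest located minimum; in this class one molecule passes through the saddle point; all at B3LYP-D3(BJ)/def2-SVP, geometries and harmonic frequencies too, as an ideal gas at 298.15 K and 1 atm. The Gibbs free energy of activation is the electronic barrier plus the changes in zero-point energy and thermal enthalpy, plus the entropy term, which is minus the temperature times the change in entropy. This reaction's barrier: 15.5 kcal/mol in electronic energy, 13.1 kcal/mol in free energy; the correction is -2.4 kcal/mol. By itself the entropy term is -0.9 kcal/mol: on one molecule's way to the saddle point, translation and nearly all rotation stay as they were. 488 reactions counted for the class: a median correction of -2.6 kcal/mol, four in five between -3.3 kcal/mol and -1.8 kcal/mol; here it lies inside that range. For a further reaction of the class: its electronic barrier less 2.6 kcal/mol, margin 0.8 kcal/mol: enough in at least four of five counted reactions. 15.5 kcal/mol less 2.6 kcal/mol leaves 12.9 kcal/mol; computed: 13.1 kcal/mol; the gap, 0.2 kcal/mol, lies inside the margin. B3LYP-D3(BJ)/def2-SVP puts this step's electronic barrier too low: on the same geometries ωB97M-V/def2-TZVP gives 29.1 kcal/mol.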